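The forecaster could see the two drawn structures, the list of bonds that change, the level of theory and the medium; no energy, no distance and no bond order of the calculation was in view. The reactant is `C=C(/C=C\C)c1cccc(C#N)c1`, and with its labels it reads `N#Cc1cccc([C:6](=[CH2:1])/[CH:9]=[CH:7]\[CH3:5])c1`. The chain of reacting carbons runs C1, C6, C9, C7, C5. C1 is a terminal methylene carbon, doubly bonded to C6. C6 carries the benzene ring, and that ring bears a cyano group at the position meta to the chain. C9 and C7 share the second double bond, and C5 is the methyl carbon at the other end, from which H5 departs. In the product `N#Cc1cccc(/[C:6]([CH3:1])=[CH:9]/[CH:7]=[CH2:5])c1` the hydrogen sits on C1. Read off the drawings, H5-C5 breaks and H5-C1 forms. C5-C7 rises to a double bond and C9-C6 rises to a double bond. C7-C9 drops to a single bond and C6-C1 drops to a single bond. All bonds between heavy atoms of the chain stay in place as links; only their order is redistributed.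

From these structures the forecaster reasoned that the step is a thermal hydrogen shift across a conjugated diene, passing through one cyclic transition state. The forecaster pictured the hydrogen roughly midway between the carbon it leaves and the carbon it reaches. The forecaster thought that the methyl group was already placed on the side of the double bond from which the two chain ends could reach each other, so that no isomerisation would be needed beforehand. The cyano group was thought to be remote from the reacting atoms, and its effect on the barrier was expected to be marginal. In the forecaster's view a hydrogen transfer between two carbon termini of this kind should be essentially symmetric, so the transition state was expected to be central. The forecaster argued that the intrinsic cost of such a shift would come from the need for the hydrogen to bridge two carbons that lie apart in the ground state. The bond forming to C1 was expected to be somewhat longer at the transition state than the bond breaking from C5.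

The geometry comes before any energy. At the start of the path the methyl carbon still carries its hydrogen, with an H5-C5 distance of 1.10 Å at the reactant end of the path. The optimised saddle point has an H5-C1 distance of 1.43 Å at the transition state. On this forming contact, the forecast of 1.45 Å for H5-C1 is 0.02 Å longer than the calculated value and counts as a hit. The other contact of the migrating hydrogen is the one to the methyl carbon, and there the same structure shows an H5-C5 distance of 1.43 Å. The forecast of 1.38 Å for H5-C5 is 0.05 Å shorter than the calculated value and counts as a hit.

How far each bond has changed is a question for bond orders; charges are IAO charges and bond orders are Wiberg bond orders in the IAO basis, at B3LYP-D3(BJ)/def2-SVP. The hydrogen is tied to its two carbons by an H5-C1 bond order of 0.47 at the transition state and an H5-C5 bond order of 0.46. Along the carbon chain the calculation finds a C6-C1 bond order of 1.34, a C9-C6 bond order of 1.38 and a C7-C9 bond order of 1.49, and the remaining link has a C5-C7 bond order of 1.37. Expressed as progress, H5-C1 has covered 49% of the way to its product bond order, and H5-C5 has covered 52% of the way to its product bond order. As to where the saddle point lies between the two minima, the blind forecast that the transition state would be central holds: this is a central transition state.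

The charges tell how the migrating atom and its two carbons are polarised. The reactant end has H5 with a charge of 0.14 e at the reactant end of the path, and the saddle point has H5 with a charge of 0.15 e at the transition state. The methyl carbon goes from C5 with a charge of -0.39 e at the reactant end of the path to C5 with a charge of -0.35 e at the transition state. For the methylene carbon the values are C1 with a charge of -0.29 e at the reactant end of the path and C1 with a charge of -0.35 e at the transition state.

There remain the energies, and for them a convention is needed: what follows is electronic energy at ωB97M-V/def2-TZVP on geometries from B3LYP-D3(BJ)/def2-SVP in the gas phase wherever nothing else is named, with each barrier counted from the minimum at the reactant end of the path. The two minima are separated by a reaction energy of 0.9 kcal/mol in electronic energy between the minima at the two ends of the path at ωB97M-V/def2-TZVP//B3LYP-D3(BJ)/def2-SVP in the gas phase. The climb to the saddle point comes out as a barrier of 37.0 kcal/mol in electronic energy above the minimum at the reactant end of the path at ωB97M-V/def2-TZVP//B3LYP-D3(BJ)/def2-SVP in the gas phase. For this height, the blind forecast of 37.0 kcal/mol for the barrier in electronic energy above the minimum at the reactant end of the path at ωB97M-V/def2-TZVP//B3LYP-D3(BJ)/def2-SVP in the gas phase is exactly the calculated value and counts as a hit.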